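How high is the pass between these two molecules, and what do the reacting atoms look like at its top? We start from the drawing: `C=C[C:4]#[N+:5][O-:6].CC(C)(Br)[CH:7]=[O:3]>>C=C[C:4]1=[N:5][O:6][C@H:7](C(C)(C)Br)[O:3]1`. The step drawn here, read from left to right, is a 1,3-dipolar cycloaddition of a nitrile oxide to a carbonyl group. Let us name the two sides: partner A is `C=C[C:4]#[N+:5][O-:6]`, which bears C4, N5 and O6, and partner B is `CC(C)(Br)[CH:7]=[O:3]`, which bears O3 and C7.

Now we read the structures slowly. In partner A, C4 carries the vinyl group and is triply bonded to N5. N5 has a formal positive charge, and O6, bonded to N5, has a formal negative charge. In partner B, C7 carries one hydrogen and a carbon that bears bromine and two methyl groups, and O3 is doubly bonded to C7. Two bonds form, C4-O3 and O6-C7. O3-C7 drops to a single bond, and C4-N5 is a double bond in the product. The product holds a ring of five atoms.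

That leaves us several questions for the board. How long are the two new contacts at the saddle point? Does one of them run ahead of the other? Which partner gives up electrons on the way? What does it cost to bend each partner into shape?

We take the distances to begin with. The optimised structure has 1.95 Å for C4-O3 and 2.14 Å for O6-C7 at the transition state. At the other end, the same pair settles at a C4-O3 distance of 1.36 Å at the product end of the path and an O6-C7 distance of 1.43 Å.

For the progress of each bond we need bond orders: bond orders are Wiberg bond orders in the IAO basis and charges are IAO charges, at B3LYP-D3(BJ)/def2-SVP. At the saddle point the calculation finds a C4-O3 bond order of 0.32 at the transition state and an O6-C7 bond order of 0.29. C4-O3 has covered 31% of the way to its product bond order, and O6-C7 has covered 32% of the way to its product bond order. Which of the two has come further? At the transition state, O6-C7 and C4-O3 are about equally far along. And the bonds already present in the drawing? They stand at a C4-N5 bond order of 2.08 at the transition state, an O3-C7 bond order of 1.56 and an N5-O6 bond order of 1.32. Where does this point lie between the two ends? The saddle point is early, and the path has a single stage.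

Which partner gives electrons? In the calculation, partner A has given up 0.07 e of charge at the transition state, and partner B has taken up 0.07 e of charge at the transition state.

Now for the height of the pass. Barriers are counted from the separated molecules; unless something else is named they are given in electronic energy, in the gas phase, at B3LYP-D3(BJ)/def2-TZVP//B3LYP-D3(BJ)/def2-SVP. The calculation gives a barrier of 9.3 kcal/mol in electronic energy above the separated molecules at B3LYP-D3(BJ)/def2-TZVP//B3LYP-D3(BJ)/def2-SVP in the gas phase.

What does bending each partner into shape cost? The electronic distortion energy of partner A at B3LYP-D3(BJ)/def2-SVP in the gas phase, 24.6 kcal/mol, is larger than that of partner B, 5.9 kcal/mol. Then we draw up the whole balance of bending and attraction: the 24.6 kcal/mol of electronic energy to distort partner A, the 5.9 kcal/mol of electronic energy to distort partner B and the electronic interaction energy of -24.2 kcal/mol between them add up to the barrier of 6.3 kcal/mol in electronic energy above the separated molecules at B3LYP-D3(BJ)/def2-SVP in the gas phase.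

Where does the step end? Past the saddle point the path reaches the product, with a reaction energy of -31.4 kcal/mol in electronic energy between the separate, relaxed molecules of the two sides at B3LYP-D3(BJ)/def2-TZVP//B3LYP-D3(BJ)/def2-SVP in the gas phase. This step's reaction energy is better taken from ωB97M-V/def2-TZVP, which on the same geometries gives -43.4 kcal/mol.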